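Question: what does the barrier of the allyl shift in `[CH2:7]=[CH:2][CH2:5][O:12][c:3]1[cH:6][cH:9][cH:8][cH:1][c:11]1OC(F)(F)F` amount to, and how does the number depend on the way it is quoted?

Read the drawn structures. The ring carbon C3 bears the ether oxygen O12, which is bonded to the methylene carbon C5 of an allyl chain that runs on through C2 to the terminal carbon C7. The neighbouring ring carbon C11 bears a trifluoromethoxy group. In the step, C11-C7 forms and O12-C5 breaks. C3-O12 rises to a double bond, and so does C5-C2, while C2-C7 drops to a single bond. The product `[CH2:5]=[CH:2][CH2:7][C@@:11]1(OC(F)(F)F)[CH:1]=[CH:8][CH:9]=[CH:6][C:3]1=[O:12]` is a cyclohexadienone in which C11 carries four substituents other than hydrogen. The transition state has the chair shape.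

The forecaster reasoned that the trifluoromethoxy group pulls electron density away from C11 and should make this carbon a poorer partner for the allyl end. It thought that the oxygen on C11 might give a slight stabilisation back. The barrier was therefore expected to lie a little above what the forecaster thought usual for shifts of this kind. For the reaction energy, the forecaster reasoned that the ring gives up its cyclic conjugation in exchange for a carbonyl group and a new carbon-carbon bond. It expected the fully substituted C11 and the withdrawing group to make the dienone somewhat costly to form.

For the energies, the level is ωB97M-V/def2-TZVP//B3LYP-D3(BJ)/def2-SVP in the gas phase and the energies are given in electronic energy, unless something else is named; a barrier is counted from the reactant at its lowest located minimum. The saddle point then stands for a barrier of 40.6 kcal/mol in electronic energy above the reactant at its lowest located minimum at ωB97M-V/def2-TZVP//B3LYP-D3(BJ)/def2-SVP in the gas phase. On the height of the step, the blind forecast of 35.0 kcal/mol for the barrier in electronic energy above the reactant at its lowest located minimum at ωB97M-V/def2-TZVP//B3LYP-D3(BJ)/def2-SVP in the gas phase lies 5.6 kcal/mol under the calculated value. The energy balance of the two sides is a reaction energy in electronic energy between the separate, relaxed molecules of the two sides at ωB97M-V/def2-TZVP//B3LYP-D3(BJ)/def2-SVP in the gas phase that comes to 10.5 kcal/mol. The blind forecast of 4.0 kcal/mol for the reaction energy in electronic energy between the separate, relaxed molecules of the two sides at ωB97M-V/def2-TZVP//B3LYP-D3(BJ)/def2-SVP in the gas phase lies 6.5 kcal/mol under the calculated value.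

Next, the starting point of the count. Following the path back from the saddle point leads to a minimum of its own, and from it the calculation finds a barrier of 38.8 kcal/mol in electronic energy above the minimum at the reactant end of the path at ωB97M-V/def2-TZVP//B3LYP-D3(BJ)/def2-SVP in the gas phase.

Then the level, on the same geometries: the barrier in electronic energy above the reactant at its lowest located minimum in the gas phase, always with the saddle point and the minima on both sides as optimised at B3LYP-D3(BJ)/def2-SVP, comes to 34.7 kcal/mol at B3LYP-D3(BJ)/def2-SVP, 33.1 kcal/mol at B3LYP-D3(BJ)/def2-TZVP, 39.9 kcal/mol at M06-2X/6-311+G(d,p), 41.6 kcal/mol at M06-2X/6-31G(d) and 40.6 kcal/mol at ωB97M-V/def2-TZVP. Against the geometry's own level, in electronic energy in the gas phase, the change from B3LYP-D3(BJ)/def2-SVP to B3LYP-D3(BJ)/def2-TZVP//B3LYP-D3(BJ)/def2-SVP lowers the barrier, counted from the reactant at its lowest located minimum, by 1.6 kcal/mol. With another functional, in electronic energy in the gas phase, the change from B3LYP-D3(BJ)/def2-SVP to M06-2X/6-311+G(d,p)//B3LYP-D3(BJ)/def2-SVP raises the barrier, counted from the reactant at its lowest located minimum, by 5.2 kcal/mol. In its second basis, in electronic energy in the gas phase, the change from B3LYP-D3(BJ)/def2-SVP to M06-2X/6-31G(d)//B3LYP-D3(BJ)/def2-SVP raises the barrier, counted from the reactant at its lowest located minimum, by 6.9 kcal/mol.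

The medium remains. For acetonitrile, going from the gas phase to a conductor-like polarizable continuum model of acetonitrile at B3LYP-D3(BJ)/def2-SVP, in electronic energy, lowers the barrier, counted from the reactant at its lowest located minimum, by 1.5 kcal/mol, and going from the gas phase to the SMD (solvation model based on density) continuum model of acetonitrile at B3LYP-D3(BJ)/def2-SVP, in electronic energy, moves the barrier, counted from the reactant at its lowest located minimum, by 1.0 kcal/mol, which counts as about the same. For toluene, going from the gas phase to a conductor-like polarizable continuum model of toluene at B3LYP-D3(BJ)/def2-SVP, in electronic energy, moves the barrier, counted from the reactant at its lowest located minimum, by 0.8 kcal/mol, which counts as about the same, and going from the gas phase to the SMD (solvation model based on density) continuum model of toluene at B3LYP-D3(BJ)/def2-SVP, in electronic energy, moves the barrier, counted from the reactant at its lowest located minimum, by 0.5 kcal/mol, which counts as about the same.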